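Which bonds must be made and broken, label by label, in `O[C:4](O)=[O:7].N/[CH:2]=[CH:5]\O>>N[C@@H:2]1[O:7][C:4](O)(O)[C@@H:5]1O`?

The steps of one class all share one pattern of changing bonds between the same elements; in this step a carbon-carbon bond forms, a carbon-oxygen bond forms, a carbon-carbon double bond becomes a single bond and a carbon-oxygen double bond becomes a single bond; the members are steps that start from two molecules, taken from a public data set and computed anew. The class takes in which changing bonds share an atom and leaves out all else in a structure; in size the members go up to 10 non-hydrogen atoms.

What are the two molecules? One is carbonic acid, `[O:7]=[C:4](O)O`: C4 carries two hydroxyl groups and a double bond to O7. The other partner is `N/[CH:2]=[CH:5]\O`, a two-carbon alkene with a C5-C2 double bond. C2 bears an amino group and one hydrogen, and C5 bears a hydroxyl group and one hydrogen. As drawn, the amino and hydroxyl groups stand cis across that double bond.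

Which atoms meet? Two new bonds form: C4-C5 joins the central carbon of the acid to the hydroxyl-bearing alkene carbon, and O7-C2 joins the carbonyl oxygen to the amino-bearing alkene carbon.

What becomes of the double bonds? C5-C2 drops to a single bond, and C4-O7 drops to a single bond. No bond breaks outright.

What is new in the product? `N[C@@H:2]1[O:7][C:4](O)(O)[C@@H:5]1O` contains a four-membered ring of C2, O7, C4 and C5. In it C4 bears two hydroxyl groups, C2 the amino group and C5 the hydroxyl group, and O7 is the ring oxygen.

The geometries come from B3LYP-D3(BJ)/def2-SVP; the barriers, electronic energies in the gas phase, count from the separated molecules.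

At M06-2X/def2-TZVP this step's barrier is 30.3 kcal/mol, at ωB97M-V/def2-TZVP 29.1 kcal/mol: a move by -1.2 kcal/mol. For that change the class's median is -1.5 kcal/mol over 193 steps computed alike; eight of ten lie between -2.3 kcal/mol and -0.9 kcal/mol; this step lies inside that span. A next step of this class computed alike: its barrier at M06-2X/def2-TZVP plus the class's median, give or take 0.8 kcal/mol, is what to expect at ωB97M-V/def2-TZVP: it held in eight of ten or more of these steps. With nothing added this step's barriers at M06-2X/def2-TZVP and at ωB97M-V/def2-TZVP lie 1.2 kcal/mol apart; adding the median gives 28.8 kcal/mol and leaves 0.3 kcal/mol: within the allowance. This step is itself among the 193 steps counted.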